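The ring of reacting atoms at the saddle point of `[H]/N=[CH:5]/OC[C:6](N)=[O:3]>>[H]/N=[C:5]1/OC[C@@:6]1(N)[OH:3]` holds four atoms: C5, C6, O3 and H5. In this step a carbon-carbon bond forms, a hydrogen-oxygen bond forms, a carbon-hydrogen bond breaks and a carbon-oxygen double bond becomes a single bond; the steps of its class, steps that start from one molecule, taken from two public data sets and computed anew, all share this pattern of bonds between the same elements. The class takes in which changing bonds share an atom and leaves out all else in a structure; in size the members go up to 10 non-hydrogen atoms. The reactant is a single open chain. At one end stands C5, a carbon that bears H5, a double bond to an imine nitrogen carrying one hydrogen, and a single bond to the chain oxygen. That oxygen leads through a methylene carbon to C6, the carbonyl carbon of a primary amide, which bears O3 as its doubly bonded oxygen and also an amino group. Two chain atoms, the oxygen and the methylene carbon, stand between C5 and C6. C5-H5 breaks and O3-H5 forms, which places H5 on O3. C6-O3 drops to a single bond. The new bond C6-C5 closes a four-membered ring of C5, C6, the methylene carbon and the chain oxygen. In the product C6 is a stereocentre bearing a hydroxyl group, the amino group, the methylene carbon and C5, while C5 bears the chain oxygen, C6 and the imine nitrogen, which lies outside the ring. Both barriers count from the minimum at the reactant end of the path, at B3LYP-D3(BJ)/def2-SVP, with geometries and harmonic frequencies of that level, as an ideal gas at 298.15 K and 1 atm; in this class one molecule passes through the saddle point. Zero-point energy, thermal enthalpy and entropy all change on the way up; the first two changes, and minus the temperature times the third, make the electronic barrier a free energy of activation. This step has an electronic barrier of 69.5 kcal/mol; in free energy it stands at 68.3 kcal/mol: a correction of -1.2 kcal/mol. 96 steps counted for the class: a median correction of -2.3 kcal/mol, four in five between -3.3 kcal/mol and -1.1 kcal/mol; this step's correction lies inside that range. On a further step of the class take 2.3 kcal/mol off the electronic barrier and keep a margin of 1.2 kcal/mol: that held in at least four of five counted steps. On this step the rule predicts 67.2 kcal/mol, the calculation finds 68.3 kcal/mol, 1.1 kcal/mol away, inside the margin.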